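Two bonds have to be made in `N#CC[C:5](CCC/[CH:8]=[CH:9]/[CH:6]=[CH2:1])=[CH2:3]>>N#CC[C@:5]12CCC[C@H:8]1[CH:9]=[CH:6][CH2:1][CH2:3]2`: C1-C3 and C8-C5. What has to be broken? Every atom stays joined to its drawn neighbours, and the rest is a reshuffling of double bonds: C3-C5 drops to a single bond, C1-C6 drops to a single bond, C9-C8 drops to a single bond, and C6-C9 rises to a double bond. The cyano group stays on its methylene at C5, and three further methylenes link C5 to C8. In the product, a five-membered ring and a six-membered ring share the C8-C5 bond. As drawn, from left to right, this step is an intramolecular Diels-Alder reaction.

Before any energy, a sceptic asks where the structures come from. The saddle point and the minima on both sides were optimised at B3LYP-D3(BJ)/def2-SVP, and at the saddle point the ring fusion is cis. Every other level below is a single point on those structures. Two questions stay open: how high is the barrier at each level, and how far does each value stand from the one at the geometry's own level?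

What follows is electronic energy at B3LYP-D3(BJ)/def2-SVP in the gas phase, with each barrier counted from the reactant at its lowest located minimum, wherever nothing else is named. Starting there, the calculation puts this step at a barrier that comes to 23.5 kcal/mol in electronic energy above the reactant at its lowest located minimum at B3LYP-D3(BJ)/def2-SVP in the gas phase. The step closes with a -35.4 kcal/mol reaction energy in electronic energy between the reactant and the product, each at its lowest located minimum at B3LYP-D3(BJ)/def2-SVP in the gas phase.

What happens when only the basis set is exchanged? The answer is a barrier that comes to 23.1 kcal/mol in electronic energy above the reactant at its lowest located minimum at B3LYP-D3(BJ)/6-31G(d)//B3LYP-D3(BJ)/def2-SVP in the gas phase. The other end of the step stands at a -35.6 kcal/mol reaction energy in electronic energy between the reactant and the product, each at its lowest located minimum at B3LYP-D3(BJ)/6-31G(d)//B3LYP-D3(BJ)/def2-SVP in the gas phase. Against the geometry's own level, going from B3LYP-D3(BJ)/def2-SVP to B3LYP-D3(BJ)/6-31G(d)//B3LYP-D3(BJ)/def2-SVP, in electronic energy in the gas phase, moves the barrier, counted from the reactant at its lowest located minimum, by 0.4 kcal/mol: the two values count as about the same.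

What does B3LYP/6-31G(d) say, on that basis set? It gives a barrier that comes to 30.2 kcal/mol in electronic energy above the reactant at its lowest located minimum at B3LYP/6-31G(d)//B3LYP-D3(BJ)/def2-SVP in the gas phase. For the whole step it gives a -29.4 kcal/mol reaction energy in electronic energy between the reactant and the product, each at its lowest located minimum at B3LYP/6-31G(d)//B3LYP-D3(BJ)/def2-SVP in the gas phase. Measured from the starting level, going from B3LYP-D3(BJ)/def2-SVP to B3LYP/6-31G(d)//B3LYP-D3(BJ)/def2-SVP, in electronic energy in the gas phase, raises the barrier, counted from the reactant at its lowest located minimum, by 6.7 kcal/mol.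

Back on the basis set of the geometry's own level, what does PBE0-D3(BJ)/def2-SVP say? This level brings a barrier that comes to 21.4 kcal/mol in electronic energy above the reactant at its lowest located minimum at PBE0-D3(BJ)/def2-SVP//B3LYP-D3(BJ)/def2-SVP in the gas phase. The product end carries a -46.1 kcal/mol reaction energy in electronic energy between the reactant and the product, each at its lowest located minimum at PBE0-D3(BJ)/def2-SVP//B3LYP-D3(BJ)/def2-SVP in the gas phase. Here, going from B3LYP-D3(BJ)/def2-SVP to PBE0-D3(BJ)/def2-SVP//B3LYP-D3(BJ)/def2-SVP, in electronic energy in the gas phase, lowers the barrier, counted from the reactant at its lowest located minimum, by 2.1 kcal/mol.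

That leaves M06-2X/def2-TZVP and ωB97X-D/def2-TZVP, which share a basis set. What does each say? The calculation arrives at a barrier that comes to 28.1 kcal/mol in electronic energy above the reactant at its lowest located minimum at M06-2X/def2-TZVP//B3LYP-D3(BJ)/def2-SVP in the gas phase. Beside it stands a -35.8 kcal/mol reaction energy in electronic energy between the reactant and the product, each at its lowest located minimum at M06-2X/def2-TZVP//B3LYP-D3(BJ)/def2-SVP in the gas phase. For this level, going from B3LYP-D3(BJ)/def2-SVP to M06-2X/def2-TZVP//B3LYP-D3(BJ)/def2-SVP, in electronic energy in the gas phase, raises the barrier, counted from the reactant at its lowest located minimum, by 4.6 kcal/mol. The remaining level has a barrier that comes to 29.8 kcal/mol in electronic energy above the reactant at its lowest located minimum at ωB97X-D/def2-TZVP//B3LYP-D3(BJ)/def2-SVP in the gas phase. Its account of the whole step is a -38.2 kcal/mol reaction energy in electronic energy between the reactant and the product, each at its lowest located minimum at ωB97X-D/def2-TZVP//B3LYP-D3(BJ)/def2-SVP in the gas phase. Finally, going from B3LYP-D3(BJ)/def2-SVP to ωB97X-D/def2-TZVP//B3LYP-D3(BJ)/def2-SVP, in electronic energy in the gas phase, raises the barrier, counted from the reactant at its lowest located minimum, by 6.3 kcal/mol.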